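The question is how high the barrier of this step lies and what its boat transition state looks like.

The forecaster could see the structures, the bonds that change, the level and the medium, and it could see no number of the calculation. The step drawn here, read from left to right, is a Cope rearrangement. The labelled reaction is `FC(F)(F)[C@H:2]([CH2:3][CH:7]=[CH2:8])[C:6](c1ccccc1)=[CH2:9]>>FC(F)(F)/[CH:2]=[C:6](/c1ccccc1)[CH2:9][CH2:8][CH:7]=[CH2:3]`. The reacting chain runs through C8, C7, C3, C2, C6 and C9, with a double bond at each end, one between C8 and C7 and one between C6 and C9. C2 carries the trifluoromethyl group, and C6 carries the phenyl group. The C3-C2 bond breaks and the new C8-C9 bond forms, closing a ring of six atoms at the boat transition state. C7-C3 and C2-C6 each rise to a double bond, and C8-C7 and C6-C9 each drop to a single bond.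

The forecaster reasoned that the phenyl group on C6 would stabilise the transition state. It expected the same group to end up conjugated with the new C2-C6 double bond, and it judged the step to be clearly downhill on that account. The trifluoromethyl group on C2 was thought to weaken the breaking bond modestly. The forecaster concluded that the transition state should be early. It expected the boat arrangement to add to the barrier through eclipsing of the two allylic fragments. It also expected an entropic penalty for the cyclic array of atoms to count in the free energy. The forecaster guessed a figure for the barrier from the help of the phenyl group and these costs. For the geometry it expected C3-C2 to be only moderately stretched and C8-C9 to be still long.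

Now the calculation. The level is B3LYP-D3(BJ)/def2-TZVP//B3LYP-D3(BJ)/def2-SVP in the gas phase and the energies are given in free energy (harmonic, 1 atm), unless something else is named; a barrier is counted from the reactant at its lowest located minimum. For the climb itself, with the saddle point and the minima on both sides kept as optimised at B3LYP-D3(BJ)/def2-SVP, the barrier in free energy (harmonic, 1 atm) above the reactant at its lowest located minimum in the gas phase comes to 38.4 kcal/mol at B3LYP-D3(BJ)/def2-SVP, 40.1 kcal/mol at PBE0-D3(BJ)/def2-TZVP, 45.5 kcal/mol at ωB97X-D/6-311+G(d,p), 45.8 kcal/mol at ωB97X-D/def2-TZVP and 37.7 kcal/mol at B3LYP-D3(BJ)/def2-TZVP. The blind forecast of 34.0 kcal/mol for the barrier in free energy (harmonic, 1 atm) above the reactant at its lowest located minimum at B3LYP-D3(BJ)/def2-TZVP//B3LYP-D3(BJ)/def2-SVP in the gas phase lies 3.7 kcal/mol under the calculated value. For the balance of the two sides, the calculation has a reaction energy in free energy (harmonic, 1 atm) between the separate, relaxed molecules of the two sides at B3LYP-D3(BJ)/def2-TZVP//B3LYP-D3(BJ)/def2-SVP in the gas phase that comes to 0.0 kcal/mol. At this level, the forecast that the step would be clearly downhill does not hold. The path runs in one stage.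

The optimised structures give the breaking bond C3-C2 at 1.54 Å at the reactant end of the path and C3-C2 at 2.21 Å at the transition state. The forecast of 2.05 Å for C3-C2 is 0.16 Å shorter than the calculated value. The forming bond has C8-C9 at 1.55 Å at the product end of the path and C8-C9 at 2.17 Å at the transition state. For the new bond, the forecast of 2.25 Å for C8-C9 is 0.08 Å longer than the calculated value and counts as a hit.

Turning to the electrons, the charges are IAO charges and the bond orders are of Wiberg's kind, in the IAO basis, at B3LYP-D3(BJ)/def2-SVP. The charge at one end of the breaking bond runs from -0.14 e on C2 at the reactant end of the path to -0.20 e on C2 at the transition state. At its other end the charge runs from -0.24 e on C3 at the reactant end of the path to -0.26 e on C3 at the transition state.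

In the bonds that break and form, the calculation has a bond order of 0.40 for C3-C2 and a bond order of 0.42 for C8-C9. The next pair stands at a bond order of 1.47 for C7-C3 and a bond order of 1.37 for C2-C6. The remaining pair stands at a bond order of 1.46 for C8-C7 and a bond order of 1.42 for C6-C9. C3-C2 stands at 59% of its change in bond order, and C8-C9 stands at 43% of its change in bond order. The two forming and breaking bonds have made 51% of their change in bond order on average, with a synchronicity of 0.84 at the transition state. On the position of the saddle point along the path, the blind forecast that the transition state would be early does not hold: the transition state is central.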